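Start with the two ring carbons and what each one carries, all of it there in the drawing: `COB(OC)[C@@H:9]1[O:2][O:5][O:7][C@H:1]1C>>C/[CH:1]=[O+:7]\[O-:5].COB(OC)[CH:9]=[O:2]`. The step drawn here, read from left to right, is a cycloreversion of a primary ozonide to a carbonyl oxide and a carbonyl compound.

On the left stands one molecule, a five-membered ring made of two neighbouring carbons and a chain of three oxygens. C1 carries a methyl group and a hydrogen. C9 carries a hydrogen and a boron atom, and that boron holds two methoxy groups, with the boron bonded straight to the ring carbon. Each of the two ring carbons has four different neighbours, and the drawing fixes the configuration at both. Going round the ring from C9, the atoms run O2, O5, O7, C1 and back to C9. O2 is the oxygen on the boron-bearing carbon, O7 is the oxygen on the methyl-bearing carbon, and O5 stands in the middle, bonded to those two oxygens. No formal charge is drawn anywhere on the left.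

Two ring bonds break. C1-C9 breaks between the two carbons, and O5-O2 breaks between the middle oxygen and the oxygen on C9. The ring opens into two separate molecules, and the three oxygens divide between them: O7 and O5 stay with C1, and O2 stays with C9. In the carbonyl oxide `C/[CH:1]=[O+:7]\[O-:5]`, C1-O7 rises to a double bond; C1 still holds its methyl group and hydrogen, O7 is drawn with a formal plus charge, and O5, bonded to O7 alone, is drawn with a formal minus charge. In the carbonyl compound `COB([CH:9]=[O:2])OC`, O2-C9 rises to a double bond, and C9 still holds its hydrogen and the boron with its two methoxy groups. The methyl group, the boron and the methoxy groups appear in no listed bond change.

Counted from the reactant at its lowest located minimum; in this class one molecule passes through the saddle point; all at B3LYP-D3(BJ)/def2-SVP, geometries and harmonic frequencies too, as an ideal gas at 298.15 K and 1 atm. Added here are the changes in zero-point energy and thermal enthalpy and the entropy term, which is minus the temperature times the change in entropy. In electronic energy 16.5 kcal/mol, in free energy 14.3 kcal/mol: this reaction's correction comes to -2.2 kcal/mol. The entropy term alone comes to -0.6 kcal/mol: a single molecule keeps its translation and nearly all its rotation on the way to the saddle point. 32 reactions of the class are counted: their median correction is -2.1 kcal/mol, and four of five run from -2.5 kcal/mol to -1.6 kcal/mol; here it lies inside that range. For a further reaction of the class: its electronic barrier less 2.1 kcal/mol, margin 0.5 kcal/mol: enough in at least four of five counted reactions. What the median correction gives here, 14.4 kcal/mol, misses the computed 14.3 kcal/mol by 0.1 kcal/mol: inside the margin.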